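Let us start with what the drawing shows. One partner is carbon monoxide, `[C-:9]#[O+:8]`, with a formal negative charge on C9 and a formal positive charge on O8. The other is `[H]/N=[C:2](/C)[N:6](C)C`. Its carbon C2 carries a methyl group, a double bond to a nitrogen that bears one hydrogen, and a single bond to N6, which itself holds two methyl groups. The product is `[H]/N=[C:2](/C)[C:9](=[O:8])[N:6](C)C`, and there C9 stands between C2 and N6.

So the bookkeeping is plain. C9-C2 forms, N6-C9 forms, and N6-C2 breaks. The carbon of the small molecule slips into the bond that joined C2 and N6, and O8 stays attached to C9 as the oxygen of the new dimethylamide group. At the saddle point C2, N6 and C9 make a three-membered ring of reacting atoms, with O8 outside it.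

Now we want an energy, and we fix our convention once: unless something else is named, an energy here is an electronic energy at B3LYP-D3(BJ)/def2-SVP in the gas phase, and a barrier is counted from the separated molecules.

How high is the climb at the level that supplied the geometries? We get a 58.5 kcal/mol barrier in electronic energy above the separated molecules at B3LYP-D3(BJ)/def2-SVP in the gas phase.

What do the other levels give for this same step, as single points? We take the close relative by name to begin with, and it yields a 62.4 kcal/mol barrier in electronic energy above the separated molecules at B3LYP/def2-SVP//B3LYP-D3(BJ)/def2-SVP in the gas phase. Set against the geometry's own level, in electronic energy in the gas phase, the change from B3LYP-D3(BJ)/def2-SVP to B3LYP/def2-SVP//B3LYP-D3(BJ)/def2-SVP raises the barrier, counted from the separated molecules, by 3.8 kcal/mol.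

Then we turn to the remaining level, which returns a 67.8 kcal/mol barrier in electronic energy above the separated molecules at M06-2X/def2-TZVP//B3LYP-D3(BJ)/def2-SVP in the gas phase. How does that stand against our starting number? Here, in electronic energy in the gas phase, the change from B3LYP-D3(BJ)/def2-SVP to M06-2X/def2-TZVP//B3LYP-D3(BJ)/def2-SVP raises the barrier, counted from the separated molecules, by 9.3 kcal/mol.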